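`COC(=O)O[C:6](=[CH2:5])[CH2:3][O:4][C:8]#[N:9]>>COC(=O)O[C:6]([CH2:5][N:9]=[C:8]=[O:4])=[CH2:3]`

`FC(F)(F)[C:6](=[CH2:5])[CH2:3][O:4][C:8]#[N:9]>>FC(F)(F)[C:6]([CH2:5][N:9]=[C:8]=[O:4])=[CH2:3]`

One class holds both reactions shown: taken from left to right as drawn, either one is a [3,3]-sigmatropic rearrangement of an allylic cyanate or thiocyanate to an isocyanate or isothiocyanate.

One group is exchanged between the two structures: the methoxycarbonyloxy member carries a methoxycarbonyloxy group on C6, and the trifluoromethyl member carries a trifluoromethyl group there. On the left-hand side of each reaction stands an allylic cyanate: C6 is double-bonded to the methylene carbon C5 and singly bonded to the methylene carbon C3, and C3 bears O4, which is joined to C8, with C8 triple-bonded to N9. On the right-hand side stands an isocyanate: the chain N9, C8, O4 hangs from C5 through nitrogen, and C3 is a terminal methylene carbon. In both reactions the new bond is N9-C5, and O4-C3 breaks. C3-C6 rises to a double bond, C6-C5 drops to a single bond, and C8-O4 rises to a double bond, while N9-C8 is drawn triple on the left and double on the right. On each side the changed group sits directly on C6, an atom with bonds that change, and C6 is the neighbour of C3 and C5, the carbons of the broken bond and the new bond.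

The structures of reactants and products were optimised once, at B3LYP-D3(BJ)/def2-SVP, and their harmonic frequencies come from that level too; both reaction energies are defined alike: the difference between the reactant and the product, each at its lowest located minimum, with the left-hand side subtracted; a difference of 1.0 kcal/mol or less is too close to call; above that, the lower reaction energy is the more negative or less positive one; neither the level nor the medium changes: each number is a reaction energy at B3LYP-D3(BJ)/def2-SVP in the gas phase; in the zero-point-corrected energy each molecule's electronic energy is raised by the zero-point energy of its harmonic vibrations.

The methoxycarbonyloxy member's reaction energy in electronic energy amounts to -31.5 kcal/mol, the trifluoromethyl member's to -32.5 kcal/mol: a difference of 1.0 kcal/mol, too close to call.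

The methoxycarbonyloxy member has a reaction energy of -31.2 kcal/mol in the zero-point-corrected energy, the trifluoromethyl member one of -32.4 kcal/mol: a difference of 1.2 kcal/mol, and the trifluoromethyl member lies lower.

On paper, the trifluoromethyl member's reaction forwards and the methoxycarbonyloxy member's backwards add up to an exchange, whose energy is the trifluoromethyl member's reaction energy less the methoxycarbonyloxy member's.

From electronic energy to the zero-point-corrected energy, +0.3 kcal/mol is the shift of the methoxycarbonyloxy member's reaction energy and +0.1 kcal/mol that of the trifluoromethyl member's; the difference reads -1.0 kcal/mol in electronic energy and -1.2 kcal/mol in the zero-point-corrected energy and so changes by 0.2 kcal/mol.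

For this class the count runs over 205 pairs, which draw on 147 reactions: a pair's difference changes by a median of 0.2 kcal/mol, against 0.4 kcal/mol for a reaction energy alone, both as sizes; in eight pairs out of ten the change is 0.4 kcal/mol or less; ranking is possible in electronic energy for 151 pairs: in the zero-point-corrected energy the ranking comes out the same in 148, opposite in none, too close to call in 3; this pair was itself counted.

Given a further pair from this class, no correction is applied: the difference in electronic energy is taken over in the zero-point-corrected energy, and eight times out of ten that misses by 0.4 kcal/mol or less; the lower member stays the lower in 148 of 151 pairs that can be ranked; single reaction energies are shifted at least twice as much, 0.4 kcal/mol against 0.2 kcal/mol in the median; the counts compare one setting with the other and give no verdict on the harmonic treatment.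

This pair's own difference changes by 0.2 kcal/mol between the two settings, within the rule's 0.4 kcal/mol; no ranking can be given in electronic energy; in the zero-point-corrected energy the trifluoromethyl member is the lower.

How often such an estimate holds was counted on some computed cases of the class; for further cases it may hold less often.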